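Which bonds have to be made and broken, named by their atom labels, in the step `Br[C:1]#[N+:4][O-:9].C[C@H](Br)[CH:5]=[O:3]>>C[C@H](Br)[C@@H:5]1[O:9][N:4]=[C:1](Br)[O:3]1`?

The step drawn here, read from left to right, is a 1,3-dipolar cycloaddition of a nitrile oxide to a carbonyl group.

What is the nitrile oxide? In `[O-:9][N+:4]#[C:1]Br` the atoms C1, N4 and O9 are bonded in that sequence, and a bromine sits on C1. C1 and N4 are joined by a triple bond; N4 carries the formal positive charge and O9 the formal negative charge.

What does the partner bring? `C[C@H](Br)[CH:5]=[O:3]` is an aldehyde. C5 bears a hydrogen, is double-bonded to O3, and is joined to a carbon that carries bromine, a methyl group and a hydrogen. That carbon is a stereocentre, drawn with a defined configuration, and none of its bonds stands among those that change.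

Which bonds are new? Two bonds form in this step: C1-O3 joins the nitrile oxide carbon to the aldehyde oxygen, and O9-C5 joins the oxygen of the nitrile oxide to the aldehyde carbon. No bond breaks outright.

Which bonds remain and change? C1-N4 drops to a double bond, and O3-C5 drops to a single bond. O9-N4 is drawn as a single bond on both sides of the arrow.

What does the product `C[C@H](Br)[C@@H:5]1[O:9][N:4]=[C:1](Br)[O:3]1` contain? It contains a five-membered ring of C5, O9, N4, C1 and O3, and it has no formal charges. C1 now bears bromine and is bonded to O3 and N4. C5 is a new stereocentre that bears a hydrogen, O3, O9 and the bromine-bearing side chain.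

The geometries come from B3LYP-D3(BJ)/def2-SVP; the barriers, electronic energies in the gas phase, count from the separated molecules.

The barrier of this step: 8.8 kcal/mol at B3LYP-D3(BJ)/def2-SVP; 10.0 kcal/mol at B3LYP-D3(BJ)/def2-TZVP; the move, +1.2 kcal/mol.

Of its class 47 steps are computed alike: for them that move has a median of +2.7 kcal/mol, and eight of ten lie between +1.5 kcal/mol and +3.6 kcal/mol: this step lies under the lower end of that span.

A next step of this class computed alike: its barrier at B3LYP-D3(BJ)/def2-SVP plus the class's median, give or take 1.2 kcal/mol, is what to expect at B3LYP-D3(BJ)/def2-TZVP: it held in eight of ten or more of these steps.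

For this step the sum did not come within the allowance: 11.5 kcal/mol, 1.5 kcal/mol from its barrier at B3LYP-D3(BJ)/def2-TZVP; taken as it is, the barrier at B3LYP-D3(BJ)/def2-SVP misses that at B3LYP-D3(BJ)/def2-TZVP by 1.2 kcal/mol; this step is itself among the 47 steps counted.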